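Four bonds change in `C[C@H:4]([OH:8])[C@H:2](C)[OH:6]>>C[C@@H:4]([OH:6])[C@@H:2](C)[OH:8]`. The molecule as drawn is a butane chain whose two inner carbons each carry a methyl group, a hydrogen and a hydroxyl group. C2-O8 and C4-O6 form, C2-O6 and C4-O8 break: the two hydroxyl groups trade carbons, and the reacting atoms make a ring of four atoms at the transition state.

Reactant end of the path, transition state, product end: in that order, the labelled atoms' IAO charges, at B3LYP-D3(BJ)/def2-SVP, in e: C2 0.10, 0.14, 0.10; O6 -0.54, -0.67, -0.54; C4 0.10, 0.14, 0.10; O8 -0.54, -0.67, -0.54. O6 is the hydroxyl oxygen bonded to C2 in the reactant and to C4 in the product, and O8 is its counterpart on the neighbouring carbon; of the three places it is at the transition state that O6 is most negative: by 0.13 e against the reactant end of the path, by 0.13 e against the product end; of the three places it is at the transition state that O8 is most negative: by 0.13 e against the reactant end of the path, by 0.13 e against the product end. Each of these oxygens keeps its own hydrogen in both drawn structures, and on the way to the transition state O6 and O8 have become more negative by 0.13 e and 0.13 e: the two largest such shifts among the labelled atoms. Signs left aside, there is more charge on the labelled atoms at the transition state than at the reactant end of the path or at the product end.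

Bond by bond, the Wiberg order (IAO basis, at B3LYP-D3(BJ)/def2-SVP) at the reactant end of the path, the transition state, the product end: C2-O8 0.03, 0.38, 0.96; C4-O6 0.03, 0.38, 0.96; C2-O6 0.96, 0.38, 0.03; C4-O8 0.96, 0.38, 0.03. A synchronicity of 1 would mean that the bonds that form or break (C2-O8, C4-O6, C2-O6 and C4-O8) have all gone through the same share of their change in bond order at the transition state; it is 0.82. Two of the changing bonds end at each hydroxyl oxygen, one to either carbon of the central carbon-carbon bond. The Wiberg orders of an atom's own changing bonds, summed at the reactant end of the path, then at the transition state, then at the product end: O6 (C4-O6 and C2-O6): 0.99, 0.76, 0.99, with its lowest value at the transition state; O8 (C2-O8 and C4-O8): 0.99, 0.76, 0.99, with its lowest value at the transition state. Lowest at the transition state, by 0.10 or more against both ends, in 95, neither lowest nor highest by that much in 5, highest in 0: that is how the sum of the orders of an atom's changing bonds stands in every 100 labelled atoms, in the steps computed for this set as this one was, that have two or more such bonds and are more negative at the transition state than at either end of the path; O6 is among the 95 with the lowest sum at the transition state; O8 is among the 95 with the lowest sum at the transition state. For this exchange of the two hydroxyl groups between adjacent carbons the calculation gives a barrier of 86.1 kcal/mol in electronic energy above the minimum at the reactant end of the path at ωB97M-V/def2-TZVP//B3LYP-D3(BJ)/def2-SVP in the gas phase.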